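Before you think about anything else, look at what sits on the reacting atoms. Take the dimethoxymethyl member as your drawing: `Cl[c:1]1o[cH:6][cH:3][cH:8]1.COC(OC)[CH:4]=[O:7]>>COC(OC)[C@H:4]1[C@:1]2(Cl)O[C@@H:6]([CH:3]=[CH:8]2)[O:7]1`. The chlorofuran, `Cl[c:1]1[cH:8][cH:3][cH:6]o1`, carries chlorine on C1, and C6 on the other side of the ring oxygen carries a hydrogen. The aldehyde, `COC([CH:4]=[O:7])OC`, has its carbonyl carbon at C4 and its carbonyl oxygen at O7. Beside the hydrogen on C4 stands the one thing that changes across the series.

What happens to these atoms? Two bonds form, C1-C4 and C6-O7, and the reacting atoms form a ring of six atoms at the transition state. C4-O7 drops to a single bond. C1-C8 drops to a single bond, and so does C3-C6, while C8-C3 rises to a double bond. You can check this on the drawn product, `COC(OC)[C@@H:4]1[O:7][C@@H:6]2[CH:3]=[CH:8][C@@:1]1(Cl)O2`, where chlorine still stands on C1.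

Now, what differs from member to member? The dimethoxymethyl member has two methoxy groups on the carbon bonded to C4. The 1,3-dioxolan-2-yl member, `[O:7]=[CH:4]C1OCCO1`, also has two oxygens on that carbon, but they are tied back into a five-membered ring. The acetoxymethyl member, `CC(=O)OC[CH:4]=[O:7]`, has a methylene group on C4, with one oxygen on it, and the ester carbonyl is attached to that oxygen. The difluoromethyl member, `[O:7]=[CH:4]C(F)F`, has two fluorines on the carbon bonded to C4. You can therefore sort them by that neighbouring carbon: two oxygens in two members, one oxygen in one, two fluorines in one.

What would you forecast from the drawings alone? The forecaster reasoned that the chlorofuran would act as the electron-rich partner and that the barrier would depend mainly on how electrophilic C4 was. It reasoned that any pull of electron density away from C4 would lower the barrier, and that a larger group next to C4 would raise it. Two fluorines on the neighbouring carbon should give the strongest pull, and the difluoromethyl group should also take up little room. The two acetal groups should pull strongly too, but the forecaster thought that they would take up more room. The forecaster argued that the five-membered ring of the 1,3-dioxolan-2-yl group would keep the pull at less cost than the two freely rotating arms of the dimethoxymethyl group. The acetoxymethyl group should activate C4 more weakly than the acetals, but the forecaster judged that it would be slimmer than the dimethoxymethyl group. The forecaster expected that the barriers would rise in the order difluoromethyl, 1,3-dioxolan-2-yl, acetoxymethyl, dimethoxymethyl.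

How high are the barriers? Unless something else is named, barriers are counted from the separated molecules and given in electronic energy, in the gas phase, at ωB97M-V/def2-TZVP//B3LYP-D3(BJ)/def2-SVP. The blind forecast that the barriers would rise in the order the difluoromethyl member, the 1,3-dioxolan-2-yl member, the acetoxymethyl member and the dimethoxymethyl member holds as far as the calculation tells them apart: in rising order of the barrier in electronic energy above the separated molecules at ωB97M-V/def2-TZVP//B3LYP-D3(BJ)/def2-SVP in the gas phase: the 1,3-dioxolan-2-yl member, 17.7 kcal/mol, and the difluoromethyl member, 18.4 kcal/mol, about the same; the acetoxymethyl member, 21.0 kcal/mol, and the dimethoxymethyl member, 21.4 kcal/mol, about the same. What separates the members in the calculation is a range of 3.7 kcal/mol between the lowest and the highest value of the barrier in electronic energy above the separated molecules at ωB97M-V/def2-TZVP//B3LYP-D3(BJ)/def2-SVP in the gas phase in the series.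

Now take one other quantity at a time, beginning with the energy of the whole reaction. In rising order of the reaction energy in electronic energy between the separate, relaxed molecules of the two sides at ωB97M-V/def2-TZVP//B3LYP-D3(BJ)/def2-SVP in the gas phase: the difluoromethyl member, -5.2 kcal/mol, and the 1,3-dioxolan-2-yl member, -5.0 kcal/mol, about the same; the acetoxymethyl member, -3.3 kcal/mol; the dimethoxymethyl member, -2.2 kcal/mol. Does the reaction energy go along with the barrier here?

Among the four members, in every pair that differs in both, the lower barrier in electronic energy above the separated molecules at ωB97M-V/def2-TZVP//B3LYP-D3(BJ)/def2-SVP in the gas phase goes with the lower reaction energy between the separate, relaxed molecules of the two sides.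

Now look at the transition states themselves. The bond orders are of Wiberg's kind, in the IAO basis and the charges are IAO charges, at B3LYP-D3(BJ)/def2-SVP. What length does the new carbon-carbon bond have there? In rising order of the length of C1-C4 at the transition state: the 1,3-dioxolan-2-yl member, 1.84 Å; the difluoromethyl member, 1.89 Å, and the acetoxymethyl member, 1.91 Å, and the dimethoxymethyl member, 1.91 Å, about the same. And the new carbon-oxygen bond? In rising order of the length of C6-O7 at the transition state: the dimethoxymethyl member, 1.99 Å, and the acetoxymethyl member, 2.00 Å, and the difluoromethyl member, 2.01 Å, about the same; the 1,3-dioxolan-2-yl member, 2.07 Å.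

Take the 1,3-dioxolan-2-yl member on its own for a moment. C1-C4 has covered 63% of the way to its product bond order at the transition state of the 1,3-dioxolan-2-yl member, and C6-O7 has covered 37% of the way to its product bond order. C1-C4 is further along than C6-O7 at the transition state of the 1,3-dioxolan-2-yl member.

What charge does O7 carry at the saddle point? In rising order of the charge on O7 at the transition state: the 1,3-dioxolan-2-yl member, -0.51 e; the acetoxymethyl member, -0.48 e, and the difluoromethyl member, -0.47 e, and the dimethoxymethyl member, -0.47 e, about the same. And where on the path do these saddle points stand? The transition state is central in all four members.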